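`C[Si:3](C)(C)[CH2:1][C:2](CC1CC1)=[O:4]`

Two bonds define this case, Si3-O4 and Si3-C1, and both belong to the reaction `C[Si:3](C)(C)[CH2:1][C:2](CC1CC1)=[O:4]>>C[Si:3](C)(C)[O:4][C:2](CC1CC1)=[CH2:1]`. The structure on the left, `C[Si](C)(C)CC(=O)CC1CC1`, is a ketone that carries a trimethylsilyl group on the carbon next to its carbonyl carbon. The structure on the right, `C=C(CC1CC1)O[Si](C)(C)C`, is a silyl enol ether. As drawn, from left to right, this step is a 1,3-shift of a silyl group from carbon to oxygen.

Read from left to right, Si3-O4 forms and Si3-C1 breaks. The two structures are isomers, and these two bonds are the only ones that appear or vanish between them. On the left, Si3 is bonded to C1 and to three methyl groups; on the right, it is bonded to O4 and to the same three methyl groups. Si3 has four single bonds in each structure. The atoms C1, C2 and O4 form the chain that joins the two positions of the silicon atom. Along that chain, two further bonds change in the drawn structures. C1-C2 rises to a double bond. C2-O4 drops to a single bond. The carbonyl group of the ketone is thus replaced by a carbon-oxygen single bond, and the methylene group C1 becomes the methylene end of a carbon-carbon double bond.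

The groups at the reacting atoms can be read off directly. C1 carries two hydrogen atoms on both sides of the reaction. C2 has three neighbours on both sides: C1, O4 and the methylene carbon of a cyclopropylmethyl group. O4 has C2 as its sole neighbour on the left, and on the right it bridges C2 and Si3. The cyclopropane ring has three carbon atoms, and it stands unchanged in both structures, as does the methylene link that ties it to the rest of the molecule. Neither structure bears a formal charge. What the drawings settle, then, is the list of changing bonds and the groups around Si3, C1, C2 and O4.

A bond's progress is the share made of its change in Wiberg bond order from end to end of the path; the energies, electronic, in the gas phase, at B3LYP-D3(BJ)/def2-SVP, count from the minimum at the reactant end of the path. The barrier comes to 34.6 kcal/mol, the reaction energy to -7.3 kcal/mol. The saddle point in numbers: Si3-O4 1.99 Å (bond order 0.39) and Si3-C1 2.30 Å (bond order 0.36). On the mean the two forming and breaking bonds have come 54% of their way at the saddle point; the 56 steps of its class computed alike show a median of 54%, eight of ten between 52% and 55%: this step lies at that median. Halved at the median of their reaction energies, -7.7 kcal/mol, these steps show a median of 54% at the saddle points of the more downhill half and of 54% in the other half: within a point of each other: in this class the two halves do not part; this step is of the less downhill half. Its class beside two others computed alike, in the order of their median reaction energies; each gives that median and the median of how far the bonds have come at the saddle points: 206 steps of the kind a loss of carbon dioxide from a dioxazolone to an isocyanate (the Lossen type): -46.1 kcal/mol, 45%; this step's own class, 56 steps: -7.7 kcal/mol, 54%; 30 steps of the kind a four-centre elimination of a hydrogen halide: +14.2 kcal/mol, 50%. A next step of this step's class has 2 points to allow for around the class's median: eight of ten or more of its steps keep within that.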